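On the whiteboard we have one molecule, `C[C:4](C)([C:7]#N)[CH:3](O)[C:5](N)=O`: a quaternary carbon with two methyl groups and a cyano group, bonded to a carbinol carbon that also holds a primary amide. It ends as `C[C:4](C)=[CH:3]O`, an enol, and `N#[C:7][C:5](N)=O`, a cyano-substituted amide. As drawn, C5-C7 forms, C4-C7 breaks and C3-C5 breaks, and the reacting atoms make a ring of four atoms at the transition state. In the calculation, where the path ends, the product molecules lie side by side in one complex.

Atom by atom, the IAO charge, at B3LYP-D3(BJ)/def2-SVP, in e at the reactant end of the path, then at the transition state, then at the product end: C7 0.12, -0.05, 0.08; C4 0.01, 0.26, -0.03; C3 0.07, 0.05, 0.03; C5 0.41, 0.39, 0.43.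

C4 is the quaternary carbon with the two methyl groups, and C7 is the carbon of the cyano group attached to it. For these two atoms the calculation finds that C4 is more positive at the transition state than at either end of the path: by 0.25 e than at the reactant end, by 0.29 e than at the product end; C7 is more negative at the transition state than at either end of the path: by 0.17 e than at the reactant end, by 0.13 e than at the product end. Signs left aside, there is more charge on the labelled atoms at the transition state than at the reactant end of the path or at the product end.

Bond by bond, the Wiberg order (IAO basis, at B3LYP-D3(BJ)/def2-SVP) at the reactant end of the path, the transition state, the product end: C5-C7 0.00, 0.60, 0.97; C4-C7 1.01, 0.24, 0.00; C3-C5 0.93, 0.78, 0.01; C4-C3 0.92, 1.04, 1.78.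

C4-C7 ties the cyano group to the quaternary carbon, and C3-C5 ties the carbinol carbon to the carbonyl carbon of the amide. We read from the computed orders that at the transition state C4-C7, which breaks, has gone through 76% of its change in bond order, the most among the bonds that form or break, and C3-C5, which breaks, through 16%, the least. The transition state has a single imaginary frequency of 718i cm-1; of the stretching of the three forming and breaking bonds in that mode C5-C7 makes up the largest share, 47%. Added up over the changing bonds that end at one atom, the Wiberg orders at the reactant end of the path, at the transition state and at the product end come to: C4 (C4-C7 and C4-C3): 1.93, 1.28, 1.78, lowest at the transition state; C7 (C5-C7 and C4-C7): 1.01, 0.84, 0.97, lowest at the transition state. Lowest at the transition state, by 0.10 or more against both ends, in 84, neither lowest nor highest by that much in 15, highest in 1: that is how the sum of the orders of an atom's changing bonds stands in every 100 labelled carbon and hydrogen atoms, in the steps computed for this set as this one was, that have two or more such bonds and are more positive at the transition state than at either end of the path; C4 is among the 84 with the lowest sum at the transition state.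

For this passage of the cyano group from the quaternary carbon to the amide carbon we get a barrier of 86.4 kcal/mol in electronic energy above the minimum at the reactant end of the path at ωB97M-V/def2-TZVP//B3LYP-D3(BJ)/def2-SVP in the gas phase.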